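How far has the one new bond come at the saddle point of this cation, and how high does that point lie?

The step as drawn is `C/[CH:5]=[CH:2]/C(=[OH+])/[CH:3]=[CH:1]/Cl>>C[C@@H:5]1[CH+:2]C(O)=[CH:3][C@H:1]1Cl`. As drawn, from left to right, this step is a Nazarov cyclisation.

Which bonds have to change? The two carbons that must meet are C5, which carries a methyl group, and C1, which carries the chlorine. One bond forms, C5-C1, and none breaks. C5-C2 drops to a single bond, C3-C1 drops to a single bond, and the bond between C3 and the oxygen-bearing carbon rises to a double bond. The formal positive charge passes from the oxygen to C2, and the oxygen ends as a hydroxyl group. The product holds a five-membered ring.

What charge do the two meeting carbons carry on the way? The charges are IAO charges and the bond orders are of Wiberg's kind, in the IAO basis, at B3LYP-D3(BJ)/def2-SVP. The starting cation has C5 with a charge of 0.02 e at the reactant end of the path and C1 with a charge of -0.06 e. The transition state has C5 with a charge of -0.04 e at the transition state and C1 with a charge of -0.09 e.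

How long is the new bond at the saddle point? The optimised structure, which has a single imaginary frequency of 449i cm-1, shows C5-C1 at 1.96 Å at the transition state, set against C5-C1 at 1.55 Å at the product end of the path.

How far has that bond come? The calculation finds a C5-C1 bond order of 0.50 at the transition state. C5-C1 has made 52% of its change in bond order.

What of the two bonds bound for single order? The same structure has a C5-C2 bond order of 1.33 and a C3-C1 bond order of 1.29.

Where does this point lie between reactant and product? The saddle point is central, and along the path the bonds change in one stage.

How high is it? What follows is electronic energy at ωB97M-V/def2-TZVP on geometries from B3LYP-D3(BJ)/def2-SVP in the gas phase wherever nothing else is named, with each barrier counted from the reactant at its lowest located minimum. The climb comes out as a barrier of 24.0 kcal/mol in electronic energy above the reactant at its lowest located minimum at ωB97M-V/def2-TZVP//B3LYP-D3(BJ)/def2-SVP in the gas phase.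

Does a continuum of acetonitrile change that height? Going from the gas phase to the SMD (solvation model based on density) continuum model of acetonitrile at B3LYP-D3(BJ)/def2-SVP, in electronic energy, lowers the barrier, counted from the reactant at its lowest located minimum, by 4.7 kcal/mol.

Where does the step end? It closes with a reaction energy in electronic energy between the separate, relaxed molecules of the two sides at ωB97M-V/def2-TZVP//B3LYP-D3(BJ)/def2-SVP in the gas phase that comes to 12.9 kcal/mol.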